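How high is the climb for this step, and what does its transition state look like: `Clc1ccc([CH:5]=[N+:6]=[N-:8])cc1.C[C:7]#[CH:2]>>C[C:7]1=[CH:2][C@H:5](c2ccc(Cl)cc2)[N:6]=[N:8]1`?

The forecaster reasoned that C5 should be the nucleophilic end of the diazo group. Let us read the drawing with that thought in hand. On the left, C5 carries a hydrogen and an aryl ring bearing a chlorine. C5 is double-bonded to N6, which has a formal positive charge, and N6 is double-bonded to N8, which has a formal negative charge. The other molecule has a triple bond between the terminal carbon C2 and C7, and C7 carries a methyl group. On the right, C5 is bonded to C2, N8 is bonded to C7, and a ring of five atoms has closed. Two bonds form, C5-C2 and N8-C7. C5-N6 drops to a single bond, and C2-C7 is drawn triple on the left and double on the right.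

The forecaster expected the aryl ring to delocalise some of the charge on C5. It thought the chlorine should pull a little more density away, and that this should reduce reactivity only slightly. It reasoned that the methyl group should feed electron density into the triple bond. The two molecules should then be poorly matched. The forecaster concluded that the barrier should stand well above that of activated alkynes.

The forecaster expected C5 to attack the unsubstituted carbon C2. It thought C2 should be the more electron-poor end of the alkyne, but this is probably mistaken, since the methyl group tends to make the terminal carbon the more electron-rich end. On the forecaster's premise, C5-C2 should be the more advanced bond at the transition state. N8-C7 should trail it, since that bond would form at the carbon bearing the methyl group.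

The forecaster judged the step to be strongly exothermic. It reasoned that a pi bond and the delocalised system of the diazo group would give way to two new sigma bonds and a ring. The transition state should then resemble the reactants, and the forecaster concluded that it would be early.

Now to the calculation. The step drawn here, read from left to right, is a 1,3-dipolar cycloaddition of a diazo compound to an alkyne. Partner A is `[N-:8]=[N+:6]=[CH:5]c1ccc(Cl)cc1`, which bears C5, N6 and N8, and partner B is `[CH:2]#[C:7]C`, which bears C2 and C7. How many stages does the path have? The path has a single stage, and its saddle point carries a single imaginary frequency of 478i cm-1.

Now the distances at that saddle point. The optimised structure has C5-C2 at 2.22 Å at the transition state. The forecast of 2.25 Å for C5-C2 proved 0.03 Å too long, which counts as a hit. In the finished ring the calculation places C5-C2 at 1.50 Å at the product end of the path.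

Turn to the other new bond. Here the saddle point shows N8-C7 at 2.31 Å at the transition state. The forecast of 2.45 Å for N8-C7 proved 0.14 Å too long, which counts as a hit. The finished ring has N8-C7 at 1.44 Å at the product end of the path.

Distances are one measure, and bond orders are another. The charges are IAO charges and the bond orders are of Wiberg's kind, in the IAO basis, at B3LYP-D3(BJ)/def2-SVP. The saddle point shows C5-C2 with a bond order of 0.31 at the transition state and N8-C7 with a bond order of 0.25. The bonds already present in the two molecules appear there as C5-N6 with a bond order of 1.26, C2-C7 with a bond order of 2.55 and N8-N6 with a bond order of 2.27. C5-C2 stands at 30% of its change in bond order, and N8-C7 stands at 24% of its change in bond order. On average the two forming bonds stand at 27% of their change in bond order, and the structure has a synchronicity of 0.88 at the transition state. The blind forecast that the transition state would be early holds: the saddle point is early.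

Which pair of frontier orbitals lies closer? The gap from the HOMO of partner B to the LUMO of partner A at B3LYP-D3(BJ)/def2-SVP, 5.5 eV, is smaller than the gap from the HOMO of partner A to the LUMO of partner B at B3LYP-D3(BJ)/def2-SVP, 7.0 eV.

Now the energies. Unless the sentence names something else, read every energy as enthalpy at ωB97M-V/def2-TZVP on geometries from B3LYP-D3(BJ)/def2-SVP in the gas phase and every barrier as measured from the separated molecules. The whole step has a reaction energy that comes to -49.4 kcal/mol in enthalpy between the separate, relaxed molecules of the two sides at ωB97M-V/def2-TZVP//B3LYP-D3(BJ)/def2-SVP in the gas phase. Reaching the saddle point means distorting both molecules, and partner A takes 18.5 kcal/mol of electronic energy to distort partner A into its transition-state shape at B3LYP-D3(BJ)/def2-SVP in the gas phase. Partner B takes 8.9 kcal/mol of electronic energy to distort partner B into its transition-state shape at B3LYP-D3(BJ)/def2-SVP in the gas phase. The contact between them brings an electronic interaction energy of -13.2 kcal/mol between the two distorted partners at the transition state at B3LYP-D3(BJ)/def2-SVP in the gas phase. A first figure for the climb is a 14.1 kcal/mol barrier in electronic energy above the separated molecules at B3LYP-D3(BJ)/def2-SVP in the gas phase. The climb you asked about comes out as an 18.0 kcal/mol barrier in enthalpy above the separated molecules at ωB97M-V/def2-TZVP//B3LYP-D3(BJ)/def2-SVP in the gas phase. The blind forecast of 17.0 kcal/mol for the barrier in enthalpy above the separated molecules at ωB97M-V/def2-TZVP//B3LYP-D3(BJ)/def2-SVP in the gas phase proved 1.0 kcal/mol too low, which counts as a hit.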